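The ring of atoms in which the bonds change has five members, and the reaction as drawn carries their labels: `[CH2:7]=[S+:6][O-:9].C/[CH:3]=[CH:4]\c1cccnc1>>C[C@@H:3]1[CH2:7][S:6][O:9][C@@H:4]1c1cccnc1`. As drawn, from left to right, this step is a 1,3-dipolar cycloaddition of a sulfine (a thiocarbonyl oxide) to an alkene. The left side holds two molecules. The sulfine `[CH2:7]=[S+:6][O-:9]` is a chain of three heavy atoms: the methylene end C7 is double-bonded to S6, which carries a formal positive charge, and S6 is singly bonded to O9, which carries a formal negative charge. The alkene `C/[CH:3]=[CH:4]\c1cccnc1` has its double bond between C3 and C4. C3 bears a methyl group and one hydrogen; C4 bears one hydrogen and a pyridine ring, attached through the carbon meta to the ring nitrogen. The methyl group and the pyridine ring stand cis across the drawn double bond. The right side holds one molecule, `C[C@@H:3]1[CH2:7][S:6][O:9][C@@H:4]1c1cccnc1`, in which C3, C7, S6, O9 and C4 make up a saturated ring. Two bonds are new on this side: C7-C3 joins the methylene end of the sulfine to the methyl-bearing alkene carbon, and O9-C4 joins the oxygen to the pyridine-bearing carbon. C7-S6 drops to a single bond, and C3-C4 drops to a single bond. The formal charges on S6 and O9 are gone. C3 and C4 are stereocentres in the product, and the drawing gives each a defined configuration. Both reaction energies are taken between the separate, relaxed molecules of the two sides, the reactant side's energy being taken off the product side's; the level is B3LYP-D3(BJ)/def2-SVP in the gas phase, for geometries and harmonic frequencies too; throughout this class two molecules become one; each species counts as an ideal gas at 1 atm, 298.15 K. This step's reaction energy: -44.6 kcal/mol in electronic energy, -26.8 kcal/mol in free energy; the correction is +17.8 kcal/mol. The entropy term alone comes to +14.2 kcal/mol: the product is one molecule where two moved and turned freely, and that motion is now vibration; the remaining +3.6 kcal/mol of the correction comes from zero-point energy and thermal enthalpy. Leaving the class aside and counting all 22,021 computed steps in which two molecules become one, none larger than 28 non-hydrogen atoms, the correction has a median of +18.1 kcal/mol, and four in five lie between +16.1 kcal/mol and +19.7 kcal/mol; for a similar step of a class not counted here: add 18.1 kcal/mol to its electronic reaction energy; margin 2.0 kcal/mol. The margin is too narrow for some kinds of joining, though, whose correction is only about 15 kcal/mol. In this one class 512 steps are counted: median correction +18.6 kcal/mol, four fifths of them between +17.7 kcal/mol and +19.7 kcal/mol; this step's own correction lies inside that range. The reaction energy in free energy of a further step of this class is estimated by its electronic reaction energy plus 18.6 kcal/mol, the margin being 1.1 kcal/mol (how far that range reaches from its median); the margins told here describe the correction's spread, not the reaction energy's accuracy. For this step the count of molecules alone leads to -26.5 kcal/mol, the calculation to -26.8 kcal/mol: a gap of 0.3 kcal/mol, inside the count's margin of 2.0 kcal/mol. With the class known, -44.6 kcal/mol plus 18.6 kcal/mol comes to -26.0 kcal/mol, which leaves 0.8 kcal/mol to the computed -26.8 kcal/mol, inside the class's margin of 1.1 kcal/mol; the nearer estimate is the coarser one. The def2-SVP basis is too small for the bonds of oxidised sulfur. This step's electronic reaction energy is better taken from ωB97M-V/def2-TZVP, which on the same geometries gives -36.5 kcal/mol.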